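For the reaction `CC(=O)[CH:9]=[N+:7]=[N-:2].CC[CH:4]=[S:1]>>CC[C@@H:4]1[N:2]=[N:7][C@H:9](C(C)=O)[S:1]1`, which bonds change, how high is the barrier, and what margin belongs on a further step of the same class?

C9-S1 and N2-C4 are the new bonds to be made; C9-N7 drops to a single bond and S1-C4 drops to a single bond. As drawn, from left to right, this step is a 1,3-dipolar cycloaddition of a diazo compound to a thiocarbonyl group.

The diazo compound carries its reacting atoms in a chain: C9, then the central N7 with a formal positive charge, then the end atom N2 with a formal negative charge. C9 bears one hydrogen and an acetyl group, whose carbonyl carbon is bonded directly to C9. The thiocarbonyl compound has S1 doubly bonded to C4, and C4 bears one hydrogen and an ethyl group. At the saddle point the reacting atoms form a ring of five atoms, and the carbonyl group on C9 is s-cis, its oxygen on the same side of its bond to C9 as the double bond C9-N7. The product is a five-membered ring of S1, C4, N2, N7 and C9 with no formal charges, and the ring holds a double bond between N7 and N2. C4 now bears S1, N2, its hydrogen and the ethyl group; C9 bears S1, N7, its hydrogen and the acetyl group, and each of these two carbons is a stereocentre as drawn.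

B3LYP-D3(BJ)/def2-SVP for energies, geometries and harmonic frequencies alike, ideal gases at 298.15 K and 1 atm each; in this class two molecules meet at the saddle point, and barriers count from the separated molecules. The Gibbs free energy of activation is the electronic barrier plus the changes in zero-point energy and thermal enthalpy, plus the entropy term, which is minus the temperature times the change in entropy. This step has an electronic barrier of 3.8 kcal/mol; in free energy it stands at 18.2 kcal/mol: a correction of +14.4 kcal/mol. By itself the entropy term is +13.7 kcal/mol: two molecules that moved freely are one unit at the saddle point, and that motion is now vibration. Over 44 counted steps of the class: a median correction of +14.4 kcal/mol, +13.7 kcal/mol to +14.9 kcal/mol for four in five; this step's correction lies inside that range. For a further step of the class: its electronic barrier plus 14.4 kcal/mol, margin 0.7 kcal/mol: enough in at least four of five counted steps. Applied here the rule yields 18.2 kcal/mol, the calculation 18.2 kcal/mol; that leaves 0.0 kcal/mol, which is inside the margin.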